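How far along its path does the saddle point of this step lie, how does that position go with the reaction energy inside the class of the step and from class to class, and does this step go with its class?

At the reactant end of the path every bond still stands as drawn on the left of `[CH3:6][OH:7].FC(F)[C:5](C1CCC1)=[O:3]>>[CH2:6]=[O:7].FC(F)[C@H:5](C1CCC1)[OH:3]`. The step drawn here, read from left to right, is an uncatalysed transfer of two hydrogens from an alcohol to a carbonyl group.

The alcohol is methanol, `[CH3:6][OH:7]`: one carbon, C6, and one oxygen, O7, joined by a single bond. C6 carries three hydrogens. H6 is the one of them that moves, and the other two stay on C6 and bear no label. O7 carries H7. On C6 there is no substituent other than hydrogen.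

The carbonyl partner is the ketone `[O:3]=[C:5](C(F)F)C1CCC1`, with C5 doubly bonded to O3. C5 carries two carbon groups and no hydrogen. One is the difluoromethyl group, whose carbon stands next to C5 and bears two fluorines and one hydrogen, so the fluorines stand one atom away from C5. The other is the cyclobutyl group, attached to C5 through one of its ring carbons. That group is a saturated ring of four carbons. O3 is bonded to C5 alone.

Now the changes, read from the two sides of the arrow. H6 goes from carbon to carbon: H6-C6 breaks and H6-C5 forms. H7 goes from oxygen to oxygen: O7-H7 breaks and H7-O3 forms. Both hydrogens cross in the same step. Two further bonds change their order: C6-O7 rises to a double bond, and C5-O3 drops to a single bond.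

At the product end methanol has become formaldehyde, `[CH2:6]=[O:7]`, and C6 keeps its two unnamed hydrogens. The ketone has become the alcohol `[OH:3][C@H:5](C(F)F)C1CCC1`. C5 now bears the former H6, the hydroxyl group made of O3 and the former H7, the difluoromethyl group and the cyclobutyl group. These are four different groups, so C5 is a stereocentre, drawn with one configuration.

What remains is how far the four forming and breaking bonds have come at the saddle point.

Counted from the complex of the two partners, the energies are electronic, at B3LYP-D3(BJ)/def2-SVP in the gas phase; how far a bond has come is measured by the share made of its change in Wiberg bond order from end to end of the path. The barrier comes to 29.6 kcal/mol, the reaction energy to +4.7 kcal/mol. The saddle point in numbers: H6-C5 1.34 Å (bond order 0.45), H7-O3 1.18 Å (bond order 0.44), H6-C6 1.34 Å (bond order 0.47) and O7-H7 1.20 Å (bond order 0.43). There the four forming and breaking bonds have come 51% of their way on the mean; in its class, 125 steps computed alike, the median is 51% and eight of ten lie between 48% and 53%: this step lies inside that span. Cut in two at their median reaction energy, +6.0 kcal/mol, these steps part so: the less uphill half has its saddle points at a median of 50%, the other half at 52%: in this class the bonds have come less far at the saddle points of the less uphill steps; this step is of the less uphill half. Its class beside two others computed alike, in the order of their median reaction energies; each gives that median and the median of how far the bonds have come at the saddle points: an addition of a singlet carbene to an alkyne (a cyclopropene forms), 141 steps: -64.2 kcal/mol, 26%; a [2+2] cycloaddition of two ketenes to a 4-alkylidene beta-lactone (the diketene type), 251 steps: -30.7 kcal/mol, 33%; this step's class, 125 steps: +6.0 kcal/mol, 51%. Within 3 points of the median of this step's class: there lie eight of ten or more of its steps, and so much a next step of the class has to allow for; less far the less uphill that next step is.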